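The first thing the forecaster thought was that a ketene and an aldehyde should close to a lactone ring in one concerted but lopsided move. In this step, partner A is `C[C:3](F)=[C:9]=O`, which bears C3 and C9, and partner B is `CC(C)[CH:1]=[O:7]`, which bears C1 and O7. The two new bonds are C3-C1 and C9-O7. The drawn product holds a four-membered ring with one oxygen in it. The fluorine and the methyl group stay together on C3, and the isopropyl group stays on C1.

The forecaster reasoned that the cumulated carbonyl should leave C9 short of electrons. It reasoned that O7 should be the nucleophile that goes for C9. The forecaster pictured O7 coming in on C9 and building up considerable bonding there. The forecaster expected C3-C1 to stay long at the transition state. The forecaster thought the fluorine on C3 should make C9 more eager for the oxygen. It expected the isopropyl group on C1 to make O7 somewhat more nucleophilic. The forecaster expected the methyl group on C3 and the isopropyl group on C1 to get in the way where C3 meets C1.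

The forecaster assumed a plain thermal process with no amine or Lewis acid to help the partners along. The forecaster reasoned that closing so small a ring should be costly in energy, and that giving up the cumulated double bonds should add to the bill. A figure for the barrier was guessed from that reasoning, and figures for the two forming bonds were guessed from the picture of the approach. The forecaster reasoned that averaging a largely formed bond with a barely formed one should give a central transition state. It also thought the reorganisation already forced on the ketene should point the same way.

So what does the calculation say? How high is the climb, how long are the new bonds at the top, and how far has the whole thing gone by then? For the energies, the level is ωB97X-D/def2-SVP//B3LYP-D3(BJ)/def2-SVP in the gas phase and the energies are given in enthalpy, unless something else is named; a barrier is counted from the separated molecules. The overall change from the two molecules to the ring comes to a -47.3 kcal/mol reaction energy in enthalpy between the separate, relaxed molecules of the two sides at ωB97X-D/def2-SVP//B3LYP-D3(BJ)/def2-SVP in the gas phase. The price of reaching the top is a barrier of 19.4 kcal/mol in enthalpy above the separated molecules at ωB97X-D/def2-SVP//B3LYP-D3(BJ)/def2-SVP in the gas phase. The blind forecast of 30.0 kcal/mol for the barrier in enthalpy above the separated molecules at ωB97X-D/def2-SVP//B3LYP-D3(BJ)/def2-SVP in the gas phase lies 10.6 kcal/mol over the calculated value.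

Next, the frontier orbitals of the two molecules. Partner A brings the HOMO of partner A at -6.2 eV at B3LYP-D3(BJ)/def2-SVP and the LUMO of partner A at -1.9 eV at B3LYP-D3(BJ)/def2-SVP. Partner B brings the HOMO of partner B at -6.9 eV at B3LYP-D3(BJ)/def2-SVP and the LUMO of partner B at -0.7 eV at B3LYP-D3(BJ)/def2-SVP. The gap from the HOMO of partner A to the LUMO of partner B at B3LYP-D3(BJ)/def2-SVP, 5.5 eV, is larger than the gap from the HOMO of partner B to the LUMO of partner A at B3LYP-D3(BJ)/def2-SVP, 5.0 eV.

Now the geometry. For scale, the finished ring has C3-C1 at 1.55 Å at the product end of the path and C9-O7 at 1.36 Å. The optimised saddle point has C3-C1 at 2.58 Å at the transition state. The forecast of 2.35 Å for C3-C1 is 0.23 Å shorter than the calculated value. On the oxygen side of the ring, the same structure shows C9-O7 at 1.64 Å. The forecast of 1.80 Å for C9-O7 is 0.16 Å longer than the calculated value.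

Lengths are one way to read a structure, and electrons are another. Bond orders are Wiberg bond orders in the IAO basis and charges are IAO charges, at B3LYP-D3(BJ)/def2-SVP. On the partner A side of the new carbon-carbon bond there is a charge of 0.09 e on C3 at the reactant end of the path, set beside a charge of 0.13 e on C3 at the transition state. On the partner B side of that bond there is a charge of 0.28 e on C1 at the reactant end of the path, set beside a charge of 0.24 e on C1 at the transition state. At the new carbon-oxygen bond, partner A has a charge of 0.38 e on C9 at the reactant end of the path, set beside a charge of 0.39 e on C9 at the transition state. Partner B has a charge of -0.37 e on O7 at the reactant end of the path there, set beside a charge of -0.33 e on O7 at the transition state.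

The bonds themselves come next. The two new links show a bond order of 0.22 for C3-C1 and a bond order of 0.55 for C9-O7. The old double bonds of the partners stand at a bond order of 1.37 for C3-C9 and a bond order of 1.39 for C1-O7. C3-C1 stands at 23% of its change in bond order, and C9-O7 stands at 51% of its change in bond order. On average the two forming bonds stand at 37% of their change in bond order. The blind forecast that the transition state would be central does not hold: the transition state is early.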